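`COC(=O)C[C:8](C)([CH3:7])[S@:2](C)=[O:5]`

What sits on the reacting atoms? In `COC(=O)[CH2:1][C:8](C)(C)[S@:2](C)=[O:5]`, the carbon C8 carries the sulfur S2, two methyl groups and the methylene carbon C1, and C1 is joined to the ester group. S2 carries a methyl group and the oxygen O5. H1 stands on C1. The other path labels the same molecule differently: one methyl carbon on C8 is C7, and its hydrogen is H7, as in `COC(=O)C[C:8](C)([CH3:7])[S@:2](C)=[O:5]`.

What must change? O5 has to receive a hydrogen from a carbon next to C8, and two kinds of carbon are on offer. The methyl hydrogen path is drawn as `COC(=O)C[C:8](C)([CH3:7])[S@:2](C)=[O:5]>>COC(=O)C[C:8](C)=[CH2:7].C[S:2][OH:5]`. H7-C7 breaks, H7-O5 forms, C8-S2 breaks, S2-O5 drops to a single bond, and C7-C8 rises to a double bond. The methylene hydrogen path is drawn as `COC(=O)[CH2:1][C:8](C)(C)[S@:2](C)=[O:5]>>COC(=O)[CH:1]=[C:8](C)C.C[S:2][OH:5]`. H1-C1 breaks, H1-O5 forms, C8-S2 breaks, S2-O5 drops to a single bond, and C1-C8 rises to a double bond. The alkene differs, `C=C(C)CC(=O)OC` on one side and `COC(=O)C=C(C)C` on the other, and each comes with `CSO`.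

What could the structures alone suggest? The forecaster reasoned that the ester carbonyl would polarise H1-C1 and ease the transfer of H1 to O5. The forecaster reasoned that the forming C1-C8 double bond would come into conjugation with the carbonyl and that the methyl hydrogen path would gain nothing of the kind. The forecaster argued that the ester arm would bring a cost of its own to the forming ring. The forecaster judged that the methylene hydrogen path would have the lower barrier, and it guessed a figure for the gap.

The level is ωB97M-V/def2-TZVP//B3LYP-D3(BJ)/def2-SVP in the gas phase, the energies are given in electronic energy and a barrier is counted from the reactant at its lowest located minimum, unless something else is named. The blind forecast that the methylene hydrogen path would have the lower barrier holds: the barrier in electronic energy above the reactant at its lowest located minimum at ωB97M-V/def2-TZVP//B3LYP-D3(BJ)/def2-SVP in the gas phase on the methyl hydrogen path, 35.6 kcal/mol, is higher than that on the methylene hydrogen path, 25.7 kcal/mol. As to the size of the gap, the blind forecast of 3.0 kcal/mol for the gap by which the methylene hydrogen path would lie below the other, both barriers taken in electronic energy above the reactant at its lowest located minimum at ωB97M-V/def2-TZVP//B3LYP-D3(BJ)/def2-SVP in the gas phase, came out 6.9 kcal/mol too small. Side by side, the barrier in electronic energy above the reactant at its lowest located minimum at ωB97M-V/def2-TZVP//B3LYP-D3(BJ)/def2-SVP in the gas phase of the methyl hydrogen path lies 9.9 kcal/mol above that of the methylene hydrogen path, and the methylene hydrogen path is favoured over the methyl hydrogen path, of the paths computed.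

Does this hang on the method used for the energies? With the method of the geometries, the barrier in electronic energy above the reactant at its lowest located minimum at B3LYP-D3(BJ)/def2-SVP in the gas phase on the methyl hydrogen path, 24.3 kcal/mol, is higher than that on the methylene hydrogen path, 15.9 kcal/mol. And what of the separate products? The reaction energy in electronic energy between the separate, relaxed molecules of the two sides at ωB97M-V/def2-TZVP//B3LYP-D3(BJ)/def2-SVP in the gas phase on the methylene hydrogen path, 15.2 kcal/mol, is lower than that on the methyl hydrogen path, 19.0 kcal/mol.

Energies leave the transition states themselves unread, and those are what must be examined next. The bond orders are of Wiberg's kind, in the IAO basis and the charges are IAO charges, at B3LYP-D3(BJ)/def2-SVP. The transition state is central in both paths, and the two paths are about the same in the mean share of their change in bond order that the three forming and breaking bonds have made, the charge on C8 and the charge on O5, all at the transition state.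

Where, then, can a difference be found? One place to look is the balance among the bonds: the synchronicity at the transition state of the methyl hydrogen path, 0.95, is larger than that at the transition state of the methylene hydrogen path, 0.88. At the transition state of the methylene hydrogen path, H1-C1 and H1-O5 are about equally far along, and at the transition state of the methylene hydrogen path, C8-S2 is less advanced than H1-C1. H1-O5 is further along than C8-S2 at the transition state of the methylene hydrogen path. H7-C7 and H7-O5 are about equally far along at the transition state of the methyl hydrogen path.

What charge does the travelling hydrogen carry? The two saddle points show 0.25 e on H1 at the transition state of the methylene hydrogen path and 0.23 e on H7 at the transition state of the methyl hydrogen path. And the carbon that gives it up? There the calculation has -0.37 e on C1 at the transition state of the methylene hydrogen path and -0.43 e on C7 at the transition state of the methyl hydrogen path.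

That leaves the sulfur, the atom that parts from C8 on both paths. The charge on S2 at the transition state of the methylene hydrogen path, 0.69 e, is more positive than that at the transition state of the methyl hydrogen path, 0.59 e. Does the charge on S2 go along with the barrier in this pair?

In this pair the lower barrier in electronic energy above the reactant at its lowest located minimum at ωB97M-V/def2-TZVP//B3LYP-D3(BJ)/def2-SVP in the gas phase goes with the more positive charge on S2 at the transition state.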